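The bonds to be made and broken can be named from the labelled reaction: `[Cl:8][C:9][Cl:4].CC(C)(c1ccccc1)[C:2]#[CH:6]>>CC(C)(c1ccccc1)[C:2]1=[CH:6][C@:9]1([Cl:8])[Cl:4]`. As drawn, from left to right, this step is an addition of a singlet carbene to an alkyne (a cyclopropene forms).

Two bonds form, C9-C6 and C9-C2, and no bond is drawn as breaking outright. The left side holds two separate molecules. One is dichlorocarbene, `[Cl:8][C:9][Cl:4]`, a small molecule of three atoms whose carbon C9 carries the chlorine atoms Cl8 and Cl4. The other is the terminal alkyne `[CH:6]#[C:2]C(C)(C)c1ccccc1`, with its triple bond between C2 and C6. The two alkyne carbons differ in what they carry. C6 is the open end and bears a hydrogen atom, whereas C2 bears a quaternary carbon with two methyl groups and a phenyl ring. The new bond C9-C6 therefore reaches the carbon with the hydrogen atom, and the new bond C9-C2 reaches the carbon with the quaternary substituent. The right side holds a single molecule, `CC(C)([C:2]1=[CH:6][C:9]1([Cl:8])[Cl:4])c1ccccc1`. Its ring is three-membered. C6-C2 drops to a double bond and lies within that ring, and C9 is the ring atom that carries the chlorine atoms Cl8 and Cl4.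

The two reaction energies told here are taken between the separate, relaxed molecules of the two sides, as the product side's energy less the reactant side's; geometries, harmonic frequencies and energies are all computed at B3LYP-D3(BJ)/def2-SVP in the gas phase; in this class two molecules become one. This step's reaction energy: -74.7 kcal/mol in electronic energy, -71.0 kcal/mol with zero-point energy; the correction is +3.7 kcal/mol. The correction is a change in zero-point energy, the energy that every vibration keeps even at absolute zero: one molecule made from two has more vibrations than the two had together. Over 22,029 computed steps of every class in which two molecules become one (up to 28 non-hydrogen atoms), +4.5 kcal/mol is the median correction, and from +3.4 kcal/mol to +5.6 kcal/mol lie four in five; for a similar step of a class not counted here: add 4.5 kcal/mol to its electronic reaction energy; margin 1.1 kcal/mol. That margin comes from the classes counted, most of them cycloadditions, and holds less often outside them. Among 239 counted steps of this class the median correction is +3.7 kcal/mol; +3.4 kcal/mol to +3.9 kcal/mol holds four in five; the step told here stands inside that range. The finer rule puts the reaction energy with zero-point energy of a further step of the class at its electronic reaction energy plus 3.7 kcal/mol, margin 0.3 kcal/mol, as far as that range reaches from the median; the margins told here describe the correction's spread, not the reaction energy's accuracy. On this step, by the count of molecules alone, -74.7 kcal/mol plus 4.5 kcal/mol gives -70.2 kcal/mol, 0.8 kcal/mol from the computed -71.0 kcal/mol: inside the count's margin of 1.1 kcal/mol. The class's rule on this step: -74.7 kcal/mol plus 3.7 kcal/mol gives -71.0 kcal/mol, which is the computed value to the tenth; on this step the class's rule is the closer of the two. With the geometries unchanged, a better level, ωB97M-V/def2-TZVP, gives this step an electronic reaction energy of -68.5 kcal/mol.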